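A: Two bonds are at stake in `CCC[N+:9]([BH3-:7])=[CH2:3]>>CCC[N:9]([BH2:7])[CH3:3]`: H7-C3 forms and B7-H7 breaks. H7 starts on boron and ends on carbon.

B: What kind of step is that, as drawn?

A: As drawn, from left to right, this step is a hydride shift from boron to carbon in the Lewis adduct of a borane and an imine. The step starts from the Lewis adduct of the borane and the imine, and the B-N bond stays; the saddle point and the path are computed here for that adduct alone, in the gas phase.

B: Read the drawing atom by atom, then. On the left N9 bears the propyl chain, B7 and C3, with a double bond to C3 and a formal plus charge. B7 bears three hydrogens, H7 among them, and a formal minus charge.

A: On the right both formal charges are gone. N9 still bears the propyl chain, B7 and C3, and C3-N9 drops to a single bond. C3 has gone from a methylene end to a methyl group carrying the former H7, and B7 keeps two hydrogens. Both B7 and C3 are bonded to N9 on each side of the arrow, so no atom leaves the molecule.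

B: So H7 moves between two neighbours of N9, and the propyl chain takes no part in the bonds that are drawn to change.

A: Let us fix the terms. The level is B3LYP-D3(BJ)/def2-SVP in the gas phase, the energies are given in electronic energy and a barrier is counted from the minimum at the reactant end of the path, unless something else is named. The bond orders are of Wiberg's kind, in the IAO basis and the charges are IAO charges.

B: Where do H7, B7 and C3 stand at the opening of the stretch in which the bonds change?

A: In the calculation, once 2% of the stretch of the path in which the bonds change lies behind, the electronic energy at B3LYP-D3(BJ)/def2-SVP in the gas phase has come to 28.0 kcal/mol above the minimum at the reactant end of the path; H7-C3 measures 2.18 Å (bond order 0.03), B7-H7 measures 1.24 Å (0.90).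

B: How high does the path go on the way of H7 from B7 to C3?

A: The computed climb comes out as a barrier of 28.4 kcal/mol in electronic energy above the minimum at the reactant end of the path at B3LYP-D3(BJ)/def2-SVP in the gas phase. Beside it stands a barrier of 27.0 kcal/mol in electronic energy above the minimum at the reactant end of the path at ωB97M-V/def2-TZVP//B3LYP-D3(BJ)/def2-SVP in the gas phase.

B: Where does the transition state lie on the path of H7 from B7 to C3?

A: 12% of the stretch of the path in which the bonds change lies before the transition state. Judged by how far the bond changes have come at the transition state, 10% on average (under 40% early, over 60% late), the transition state is early; the per cent of the stretch says where it lies on the way, which is another measure.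

B: What lengths and orders do H7-C3 and B7-H7 reach at the close of the stretch?

A: Along the computed path, once 100% of the stretch of the path in which the bonds change lies behind, the electronic energy at B3LYP-D3(BJ)/def2-SVP in the gas phase has come to 1.4 kcal/mol above the minimum at the reactant end of the path; H7-C3 measures 1.12 Å (bond order 0.90), B7-H7 measures 2.04 Å (0.03). The path goes on beyond the point at 100% of that stretch: the energy there is still 32.8 kcal/mol above the minimum at the product end of the path. The calculation assigns the step a -31.4 kcal/mol reaction energy in electronic energy between the minima at the two ends of the path at B3LYP-D3(BJ)/def2-SVP in the gas phase.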